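How high is the barrier of this step, and which of its many quoted numbers should I use?

Let us begin with the drawing: `C/[N:5]=[N+:2](\C)[N-:4]C(=O)C(F)(F)F.N#CC[CH:9]=[CH2:6]>>C[N:5]1[N:2](C)[N:4](C(=O)C(F)(F)F)[C@@H:9](CC#N)[CH2:6]1`. N5 carries a methyl group. The middle nitrogen N2 carries a methyl group and the formal positive charge. N4 carries the formal negative charge and the trifluoroacetyl group. On the alkene, C9 bears the cyanomethyl group and C6 is a bare methylene end.

As drawn, from left to right, this step is a 1,3-dipolar cycloaddition of an azimine to an alkene.

N5-C6 and N4-C9 are the two bonds that form, and the product holds a ring of five atoms: N5, N2, N4, C9 and C6.

The forecaster reasoned that the trifluoroacetyl group pulls electron density out of N4 and leaves the dipole a poorer donor. The forecaster judged the alkene to be unactivated, with the cyano group insulated by a methylene. It concluded that neither partner would offer a well-matched frontier interaction, and that giving up delocalization in the dipole should raise the barrier. It reasoned that two strong sigma bonds would replace a pi bond and the delocalized dipole. It thought that weak nitrogen-nitrogen single bonds should make the gain smaller than in a carbon-rich ring.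

Now for numbers, and first a convention: the level is ωB97M-V/def2-TZVP//B3LYP-D3(BJ)/def2-SVP in the gas phase and the energies are given in electronic energy, unless something else is named; a barrier is counted from the separated molecules. The endo transition state has a barrier of 9.3 kcal/mol in electronic energy above the separated molecules at ωB97M-V/def2-TZVP//B3LYP-D3(BJ)/def2-SVP in the gas phase. The blind forecast of 19.0 kcal/mol for the barrier in electronic energy above the separated molecules at ωB97M-V/def2-TZVP//B3LYP-D3(BJ)/def2-SVP in the gas phase was 9.7 kcal/mol too high.

That is only the bare electronic energy, so let us walk through the other kinds. First comes the zero-point energy, with a barrier of 11.0 kcal/mol in electronic energy with zero-point energy above the separated molecules at ωB97M-V/def2-TZVP//B3LYP-D3(BJ)/def2-SVP in the gas phase. Enthalpy brings a barrier of 10.1 kcal/mol in enthalpy above the separated molecules at ωB97M-V/def2-TZVP//B3LYP-D3(BJ)/def2-SVP in the gas phase.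

The free energy of activation is the free energy of the transition state minus that of the starting point, at a chosen temperature and standard state. The harmonic treatment yields a barrier of 25.0 kcal/mol in free energy (harmonic, 1 atm) above the separated molecules at ωB97M-V/def2-TZVP//B3LYP-D3(BJ)/def2-SVP in the gas phase. Treating the low modes after Grimme yields a barrier of 25.5 kcal/mol in free energy (low modes after Grimme, 1 atm) above the separated molecules at ωB97M-V/def2-TZVP//B3LYP-D3(BJ)/def2-SVP in the gas phase. The standard state is the remaining choice, and here the harmonic treatment gives a barrier of 23.1 kcal/mol in free energy (harmonic, 1 M) above the separated molecules at ωB97M-V/def2-TZVP//B3LYP-D3(BJ)/def2-SVP in the gas phase. With the low modes after Grimme, the calculation has a barrier of 23.6 kcal/mol in free energy (low modes after Grimme, 1 M) above the separated molecules at ωB97M-V/def2-TZVP//B3LYP-D3(BJ)/def2-SVP in the gas phase.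

So far every count began at the separated molecules. The two partners also form a complex at the reactant end of the path, and that minimum is a starting point of its own. Counted from there, the transition state has a barrier of 20.0 kcal/mol in electronic energy above the complex of the two partners at ωB97M-V/def2-TZVP//B3LYP-D3(BJ)/def2-SVP in the gas phase. The free energy count from the complex comes to a barrier of 23.2 kcal/mol in free energy (harmonic, 1 M) above the complex of the two partners at ωB97M-V/def2-TZVP//B3LYP-D3(BJ)/def2-SVP in the gas phase.

The distance between the two zeros can also be read at the geometry level. Counted from the complex of the two partners the barrier in electronic energy at B3LYP-D3(BJ)/def2-SVP in the gas phase is 13.9 kcal/mol higher than counted from the separated molecules. One caution: in a basis of this size each partner borrows the other's basis functions once the two are close, which lowers the complex and the transition state by a few kcal/mol against the separated molecules (basis-set superposition).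

Where does the step lead? The path has a reaction energy in electronic energy between the minima at the two ends of the path at ωB97M-V/def2-TZVP//B3LYP-D3(BJ)/def2-SVP in the gas phase that comes to -34.4 kcal/mol. The geometry level has a reaction energy in electronic energy between the minima at the two ends of the path at B3LYP-D3(BJ)/def2-SVP in the gas phase that comes to -30.8 kcal/mol. The two sides have a reaction energy in electronic energy between the separate, relaxed molecules of the two sides at ωB97M-V/def2-TZVP//B3LYP-D3(BJ)/def2-SVP in the gas phase that comes to -47.1 kcal/mol. The blind forecast of -26.0 kcal/mol for the reaction energy in electronic energy between the separate, relaxed molecules of the two sides at ωB97M-V/def2-TZVP//B3LYP-D3(BJ)/def2-SVP in the gas phase was 21.1 kcal/mol too high.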